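`C[C:5]1=[C:9](Br)[C:6](=O)[C:7](=[O:3])[N:8]1C`

Both reactants contain the same five-membered ring of N8, C7, C6, C9 and C5, with a methyl group on N8, a methyl group on C5 and carbonyl groups at C6 and C7. Both reactions also make the same bond changes in that ring. Two bonds break, N8-C7 and C7-C6, and C7 departs with O3 as carbon monoxide. In the same step C7-O3 rises to a triple bond, and the ring opens to a chain in which N8-C5 rises to a double bond, C6-C9 rises to a double bond and C9-C5 drops to a single bond. One thing is changed, the group on C9: a bromine atom in the bromo member, `C[C:5]1=[C:9](Br)[C:6](=O)[C:7](=[O:3])[N:8]1C`, and an ethoxycarbonyl group in the ethoxycarbonyl member, `CCOC(=O)[C:9]1=[C:5](C)[N:8](C)[C:7](=[O:3])[C:6]1=[O:4]`. C9 keeps both of its ring neighbours, yet the two ring bonds at C9 change order. C9 is bonded directly to C6, one of the two atoms that part from C7. N8, the other atom that parts from C7, is reached from C9 through C5.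

How high is the barrier with each group? How long are the two breaking bonds at each transition state? Where does each step end? Unless something else is named, an energy here is an electronic energy at ωB97M-V/def2-TZVP on geometries from B3LYP-D3(BJ)/def2-SVP in the gas phase, and a barrier is counted from the reactant at its lowest located minimum. For this pair, from the ethoxycarbonyl member to the bromo member the barrier in electronic energy above the reactant at its lowest located minimum at ωB97M-V/def2-TZVP//B3LYP-D3(BJ)/def2-SVP in the gas phase goes up by 2.9 kcal/mol, from 45.1 kcal/mol to 48.0 kcal/mol.

The group on C9 stands one bond from C6, and the bond to ask about at the saddle point is C7-C6. C7-C6 at the transition state of the ethoxycarbonyl member, 2.34 Å, is shorter than that bond at the transition state of the bromo member, 2.38 Å. The ring bond to nitrogen, N8-C7, is the next to ask about. N8-C7 at the transition state of the bromo member, 2.14 Å, is longer than that bond at the transition state of the ethoxycarbonyl member, 2.09 Å.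

How far have the two breaking bonds come, and how evenly do they change? Bond orders are Wiberg bond orders in the IAO basis, at B3LYP-D3(BJ)/def2-SVP. On this scale, the two members are about the same in the mean share of their change in bond order that the two breaking bonds have made and the synchronicity, all at the transition state. As for the place of the saddle point along the path, the transition state is late in both members.

Each step ends with the open-chain product and carbon monoxide as separate molecules. The reaction energy in electronic energy between the separate, relaxed molecules of the two sides at ωB97M-V/def2-TZVP//B3LYP-D3(BJ)/def2-SVP in the gas phase for the bromo member, 36.7 kcal/mol, is higher than that for the ethoxycarbonyl member, 31.4 kcal/mol.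

A second pair of barriers comes from the method that supplied the geometries: the barrier in electronic energy above the reactant at its lowest located minimum at B3LYP-D3(BJ)/def2-SVP in the gas phase for the bromo member, 50.7 kcal/mol, is higher than that for the ethoxycarbonyl member, 48.1 kcal/mol.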